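`O[C:2](O)=[O:6].C[CH:5]=[CH2:3]`

Carbonic acid carries two hydroxyl groups on its carbonyl carbon C2, and propene carries a methyl group on the alkene carbon C5, next to the methylene end C3: `O[C:2](O)=[O:6].C[CH:5]=[CH2:3]>>C[CH:5]1[C:2](O)(O)[O:6][CH2:3]1`. In this step, as in every member of its class, a carbon-carbon bond forms, a carbon-oxygen bond forms, a carbon-carbon double bond becomes a single bond and a carbon-oxygen double bond becomes a single bond; the members are steps that start from two molecules, all from a public data set and recomputed here. Of a structure only the changing bonds, and which of them have an atom in common, decide on membership; 10 non-hydrogen atoms is the largest member's size. The carbonyl oxygen O6 is bonded to C2 alone and bears no hydrogen, and C2 bears none either. C5 bears one hydrogen and C3 bears two. Neither molecule contains a ring, and neither carries a formal charge. Each new bond joins an end of the alkene to an end of the carbonyl group: C5-C2 forms between the methyl-bearing alkene carbon and the carbonyl carbon, and C3-O6 forms between the methylene end and the carbonyl oxygen. C5-C3 drops to a single bond, and C2-O6 drops to a single bond. At the saddle point, C2, C5, C3 and O6 form a ring of four atoms. The product, `C[CH:5]1[CH2:3][O:6][C:2]1(O)O`, is an oxetane, and its ring is closed by C5-C2 and C3-O6. O6 is now an ether oxygen linking C2 and C3; C2 bears O6 and both hydroxyl groups beside its new bond to C5, and C5 bears its methyl group and hydrogen between C2 and C3. Both barriers count from the separated molecules, at B3LYP-D3(BJ)/def2-SVP, with geometries and harmonic frequencies of that level, as ideal gases at 298.15 K and 1 atm each; in this class two molecules meet at the saddle point. A free energy of activation holds more than the electronic barrier: the changes in zero-point energy and thermal enthalpy, and the entropy change times minus the temperature. In electronic energy the barrier is 62.2 kcal/mol, in free energy 73.9 kcal/mol: this step's correction comes to +11.7 kcal/mol. Two molecules become one unit at the saddle point, so free motion turns into vibration: the entropy term alone comes to +12.3 kcal/mol. The class is counted over 181 steps: their median correction is +13.7 kcal/mol, and four in five of them fall between +12.1 kcal/mol and +15.3 kcal/mol; the step told here lies under that range. An estimate for a further step of the class: its electronic barrier and 13.7 kcal/mol on top, give or take 1.6 kcal/mol; at least four counted steps in five bear that out. On this step the rule predicts 75.9 kcal/mol, the calculation finds 73.9 kcal/mol, 2.0 kcal/mol away, outside the margin.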